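The reaction starts at the reactant end of the path, and with labels on the reacting atoms it is drawn as `Cc1ccc([C:10]#[N+:3][CH-:8]/[CH:6]=[C:9](/C)[CH3:1])cc1>>Cc1ccc(/[CH:10]=[N:3]/[CH:8]=[CH:6]\[C:9](C)=[CH2:1])cc1`. The step drawn here, read from left to right, is a [1,6] shift of hydrogen from a methyl group, cis to the dipole on the far carbon of the vinyl group, to the nitrile carbon of a C-vinyl nitrile ylide, giving a 2-azatriene. At the reactant end, C10 carries the methyl-substituted benzene ring and is triply bonded to N3, and N3 bears the formal positive charge. N3 stands between C10 and C8, and C8 is a carbon with one hydrogen and the formal negative charge. C8 is bonded to C6, which also has one hydrogen, and C6 is doubly bonded to C9. C9 carries two methyl groups, and C1 is the carbon of one of them. H1 is one of the three hydrogens on C1. The chain from C1 to C10 runs through C9, C6, C8 and N3, so H1 has to pass from one end of this chain to the other. As drawn, H1-C1 breaks and H1-C10 forms. C1-C9 rises to a double bond, C9-C6 drops to a single bond and C6-C8 rises to a double bond. The drawn product has C10 doubly bonded to N3, with H1 and the benzene ring on C10, and it shows a methylene end at C1. C1-C9 and C6-C8 are then the two double bonds of the carbon chain, with C9-C6 as the single bond between them. The product carries no formal charge. The second methyl group on C9 and the methyl group on the ring are drawn alike on both sides.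

Open are the place of the transition state on the path and its height. Bond orders are Wiberg bond orders in the IAO basis and charges are IAO charges. Here the level is B3LYP-D3(BJ)/def2-SVP in the gas phase, energies are told in electronic energy and a barrier is measured from the minimum at the reactant end of the path, save where something else is named. H1 is the atom to follow, along with its two carbons, C1 and C10. For these three atoms in the calculation, 1% of the way along the stretch of the path in which the bonds change, the electronic energy at B3LYP-D3(BJ)/def2-SVP in the gas phase lies 4.4 kcal/mol above the minimum at the reactant end of the path; H1-C10 measures 2.11 Å (bond order 0.05), H1-C1 measures 1.11 Å (0.90). Where on the path does the transition state lie? The transition state lies at 62% of the stretch of the path in which the bonds change. How high does it stand? The calculation gives a barrier of 10.6 kcal/mol at B3LYP-D3(BJ)/def2-SVP in the gas phase, in electronic energy, above the minimum at the reactant end of the path. Beside it stands a barrier of 13.7 kcal/mol at ωB97M-V/def2-TZVP//B3LYP-D3(BJ)/def2-SVP in the gas phase, in electronic energy, above the minimum at the reactant end of the path. How far have the two bonds at H1 changed there, on average? At the transition state the two forming and breaking bonds stand, on average, at 43% of their change in bond order; under 40% counts as early and over 60% as late, so it is central; the per cent of the stretch measures something else, the place on the way. The path runs in one stage. Back at H1, C1 and C10, 62% of the way along the stretch of the path in which the bonds change, the electronic energy at B3LYP-D3(BJ)/def2-SVP in the gas phase lies 10.6 kcal/mol above the minimum at the reactant end of the path; H1-C10 measures 1.43 Å (bond order 0.39), H1-C1 measures 1.30 Å (0.54). The path goes on beyond the point at 62% of that stretch: the energy there is still 29.0 kcal/mol above the minimum at the product end of the path. The step comes out with a -18.4 kcal/mol reaction energy at B3LYP-D3(BJ)/def2-SVP in the gas phase, in electronic energy, between the minima at the two ends of the path.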